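In `N[C:7]1([N:4]=[C:1]=O)C[CH2:3]1>>N[C:7]1=[N:4][C:1](=O)[CH2:3]C1`, what does it take to make C3-C1 and to break C7-C3?

The class of this step gathers steps that start from one molecule, drawn from two public data sets and recomputed at one level, in each of which, as here, a carbon-carbon bond forms, a carbon-carbon bond breaks, a carbon-nitrogen single bond becomes a double bond and a carbon-nitrogen double bond becomes a single bond. Membership goes by the changing bonds and by which of them share an atom, not by what else the molecule bears; the largest member has 10 non-hydrogen atoms.

Start with the pair you named. C3-C1 forms between a methylene carbon of the ring and the carbon of the isocyanate group, and C7-C3 breaks inside the three-membered ring of the reactant, a cyclopropane. Both bonds end at C3. That ring holds C7, C3 and one other methylene carbon. C7 is the ring atom without hydrogen: it bears the amino group and, through a single bond to N4, the isocyanate group. C1 stands between N4 and an oxygen, doubly bonded to each as drawn, and C3 bears two hydrogens. Two further bonds change their order. C7-N4 rises to a double bond, and N4-C1 drops to a single bond. At the saddle point the reacting atoms C7, N4, C1 and C3 form a ring of four atoms. The product has a five-membered ring of C7, N4, C1, C3 and that other methylene carbon, in place of the three-membered ring. In it C7 bears the amino group beside its double bond to N4, and C1 is a carbonyl carbon bonded to C3.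

In this class one molecule passes through the saddle point; its barriers here are measured from the minimum at the reactant end of the path, at B3LYP-D3(BJ)/def2-SVP, on that level's own geometries and harmonic frequencies, the gas ideal at 1 atm, 298.15 K. To reach a free energy of activation the electronic barrier is corrected for zero-point energy, for thermal enthalpy and, through minus the temperature times its change, for entropy. This step's barrier is 35.3 kcal/mol in electronic energy and 35.0 kcal/mol in free energy: a correction of -0.3 kcal/mol. 139 steps of the class are counted: their median correction is -2.2 kcal/mol, and four of five run from -4.0 kcal/mol to -0.6 kcal/mol; this step's correction lies over that range. The rule to carry over: electronic barrier less 2.2 kcal/mol gives the barrier in free energy, within 1.8 kcal/mol for at least four in five counted steps. For this step the median correction gives 33.1 kcal/mol, the computed barrier 35.0 kcal/mol: a gap of 1.9 kcal/mol, outside the margin.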